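What has to be known before anything is claimed is the reaction itself: `c1c([C@H](OC(/[CH:4]=[CH:8]/C)=O)CC=C(C)C)c(OC)c2c(C(=O)C=CC2=O)c1OC.[CH:5]1C[CH:3]=[CH:1][CH:2]=1>>c1c(c2C(C=CC(c2c(c1[C@@H](CC=C(C)C)OC([C@@H:4]1[C@@H:5]2C[C@@H:3]([CH:1]=[CH:2]2)[C@H:8]1C)=O)OC)=O)=O)OC`. The forecaster's first thought went to the activation of the alkene: it reasoned that one ester group would withdraw electron density less strongly than a ketone or a quinone would. The forecaster reasoned that the methyl group on C8 would donate electron density into the alkene and add hindrance. It expected this alkene to react more slowly than a simple acrylate. What should that mean for the height of the barrier? The forecaster argued that attractive contact between the diene and the large aromatic ester should pull the estimate down slightly. It also reasoned that the ordered transition state would carry no entropy penalty in an electronic energy. The forecaster concluded with a single figure for the barrier.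

And what should the two forming bonds, C8-C3 and C4-C5, look like at the saddle point? The forecaster reasoned that the ester would polarize the alkene and make C8 the electrophilic end. It expected the diene to bond to that end first, which would make C8-C3 the more advanced bond and C4-C5 the longer one. It also reasoned that the methyl group on C8 would oppose this by reducing the electrophilicity of that end, so the difference between the two lengths should be moderate. The forecaster concluded with one length for each bond.

Read left to right, the step is a Diels-Alder reaction. The drawing itself tells only which bonds change. C8-C3 forms and C4-C5 forms, C8-C4 drops to a single bond, C3-C1 and C2-C5 drop to single bonds, and C1-C2 becomes a double bond. In the substrate C4 bears the ester carbonyl and C8 the methyl group; in the cyclopentadiene the ends of the diene are C3 and C5. Everything else has to come from numbers, and the height of the barrier is the first thing to ask for.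

Gas-phase electronic energy is meant, counted from the isolated molecules. Both energies and geometries were taken from the neural network potential OrbMol v2. The potential was built to copy ωB97M-V with def2-TZVPD. Energies and geometries both carry a correction from a small network taught on related steps at the potential's target DFT level. How high is the climb, then? The reactants face an activation barrier of 14.0 kcal/mol, and the blind forecast of 14.0 kcal/mol for the barrier proved right to the printed digit. What does the step as drawn yield overall? The computation gives a reaction energy of -28.2 kcal/mol between the isolated, relaxed molecules of the two sides. One initial conformer underlies the barrier.

The bonds themselves come next: how far has each changed at the transition state? Charges and Wiberg bond orders come from GFN2-xTB. The forming bonds show C8-C3 with a bond order of 0.39 in the transition structure and C4-C5 with a bond order of 0.26. The alkene of the substrate contributes C8-C4 with a bond order of 1.44. The diene of the cyclopentadiene contributes C3-C1 with a bond order of 1.43, C1-C2 with a bond order of 1.40 and C2-C5 with a bond order of 1.49.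

What do the distances say? As a yardstick, the formed bonds show C8-C3 at 1.56 Å in the path's last minimum and a C4-C5 distance of 1.57 Å at the end of the path. Against those, the saddle point has C8-C3 at 2.10 Å in the transition state, and the guess of 2.17 Å for C8-C3 proved 0.07 Å too long. And which bond is the longer there? C4-C5 at the transition state, 2.31 Å, is longer than C8-C3, 2.10 Å, and the blind guess of 2.30 Å for C4-C5 in the transition structure came out 0.01 Å too short. The carbonyl group on the alkene lies away from the diene (exo), and the other approach is not told here.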